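The bonds that have to be made and broken in `CCC(=O)[C:3]1=[CH:4][CH2:1][C:8](=[O:9])[C@@H:6]1C>>CCC(=O)/[C:3]([CH:4]=[CH2:1])=[CH:6]\C.[C-:8]#[O+:9]` all lie in and around one five-membered ring. C1-C8 breaks and C6-C8 breaks, so the ketone carbon C8 leaves the ring with its oxygen O9 and goes off as carbon monoxide, `[C-]#[O+]`. No two atoms that start apart end up bonded, which makes this a reaction of pure loss: one molecule goes in and two come out.

I like to walk round the ring as drawn. C3 carries the propanoyl group and has its double bond to C4. C4 is joined to the methylene carbon C1, C1 to the ketone carbon C8, and C8 to C6. C6 bears a methyl group and a hydrogen, and it closes the ring back onto C3. Take C8 out and the ring is gone, leaving an open chain of four carbons: C1, C4, C3, C6.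

That chain has to rearrange its double bonds. C1-C4 rises to a double bond, C3-C6 rises to a double bond, and C4-C3 drops to a single bond. C8-O9, drawn double in the ring ketone, is drawn triple in carbon monoxide. No hydrogen moves: C1 keeps its two, while C4 and C6 keep one each. The propanoyl ketone on C3 comes through unchanged. The stereocentre at C6 is lost, and the organic product is the diene `[CH2:1]=[CH:4]/[C:3](=[CH:6]/C)C(=O)CC`, with the propanoyl group on C3 and the methyl group on C6.

So the practical question is simple: how high is the barrier to pushing out that one carbonyl unit?

No structure was relaxed in a solvent: each number there rests on single points at the gas-phase geometries and is set against the gas phase; energies are electronic, at B3LYP-D3(BJ)/def2-SVP, the barrier counted from the minimum at the reactant end of the path; 0.5 kcal/mol or less counts as about the same. For this loss of carbon monoxide the calculation finds a barrier of 52.4 kcal/mol in the gas phase. In acetonitrile the conductor-like model raises the barrier by 2.6 kcal/mol and SMD raises it by 4.0 kcal/mol. In toluene the conductor-like model raises the barrier by 1.4 kcal/mol and SMD raises it by 2.8 kcal/mol. Of the two solvents in the conductor-like model, acetonitrile gives the higher barrier, by 1.2 kcal/mol. Charges are IAO charges. The labelled atoms are C1, C3, C4, C6 and C8, the ring carbons as drawn, plus O9, the oxygen on C8; C1-C8 and C6-C8 break at them, while C1-C4, C3-C6, C4-C3 and C8-O9 change order. Signs aside, the labelled atoms bear 0.40 e less charge at the transition state than at the reactant end of the path. Of every 100 steps computed alike whose labelled atoms bear over 0.10 e less charge, signs aside, at the transition state, acetonitrile in the conductor-like model lowers the barrier in 31, leaves it about the same in 37 and raises it in 32: this step is one of the 32 with the higher barrier; in SMD acetonitrile raises this step's barrier.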